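`C[C:6](C)=[S+:4][O-:3].CC[C:5]#[C:1]C`

You have two bonds to make here, C6-C5 and O3-C1, and this is the reaction that makes them: `C[C:6](C)=[S+:4][O-:3].CC[C:5]#[C:1]C>>CC[C:5]1=[C:1](C)[O:3][S:4][C:6]1(C)C`. As drawn, from left to right, this step is a 1,3-dipolar cycloaddition of a sulfine (a thiocarbonyl oxide) to an alkyne.

What is each molecule? On the left stands the sulfine `C[C:6](C)=[S+:4][O-:3]`. In it, C6 is doubly bonded to S4, S4 carries the formal positive charge, and O3, singly bonded to S4, carries the formal negative charge. Its partner is the alkyne `C[C:1]#[C:5]CC`, whose triple bond joins C5 to C1. What sits at the reacting atoms? C6 bears two methyl groups, C5 bears an ethyl group, and C1 bears a methyl group. And on the right? You find one molecule, `CC[C:5]1=[C:1](C)[O:3][S:4][C:6]1(C)C`, a ring of five atoms in the order C5, C1, O3, S4, C6, with no formal charges. Which bonds are gone? Look at the atom pairs: none of them comes apart entirely. What you lose is one bond of a multiple bond in two places. C6-S4 drops to a single bond, and C5-C1, triple on the left, is drawn as the double bond of the ring.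

The geometries come from B3LYP-D3(BJ)/def2-SVP and stay the same at both levels; the energies are electronic, in the gas phase; reaction energies are differences between the separate, relaxed molecules of the two sides. This step's reaction energy reads -56.0 kcal/mol at B3LYP-D3(BJ)/def2-SVP and -38.1 kcal/mol at B3LYP-D3(BJ)/def2-TZVP; that is a shift of +17.9 kcal/mol. For this class (679 counted steps), shifts run from +17.7 kcal/mol to +20.7 kcal/mol in eight cases of ten, with a median of +19.0 kcal/mol; this step, one of those counted, lies inside that span. For a further step of this class, the class's rule gives that step's reaction energy at B3LYP-D3(BJ)/def2-TZVP as the one at B3LYP-D3(BJ)/def2-SVP plus 19.0 kcal/mol, allowing 1.7 kcal/mol, that span's farthest reach from its median; the margin tells how well the one level can stand in for the other in this class, not how accurate either is. For this step the rule yields -56.0 kcal/mol plus 19.0 kcal/mol, that is -37.0 kcal/mol; the value computed at B3LYP-D3(BJ)/def2-TZVP is -38.1 kcal/mol, a gap of 1.1 kcal/mol, inside the margin.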